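Study notes, one rearrangement, the forecast set against the calculation. What the forecaster could see: the structures, the bonds that change, the level, the medium and what was asked. What it could not see: any number of the calculation.

The reaction as drawn: `C[CH2:5][C:6](C)(N)[C:8](C)(C)[OH:3]>>C[CH2:5][C:8](C)(C)[C:6](C)(N)[OH:3]`.

Read the drawing. C6 carries a methyl group, the amino group and the ethyl group, whose methylene carbon is C5. Its neighbour C8 carries two methyl groups and the hydroxyl group, with O3 as the oxygen. In the product the ethyl group stands on C8, and C6 carries both the amino group and the hydroxyl group. Two bonds break, C6-C5 and C8-O3. Two bonds form, C8-C5 and C6-O3. The carbon-carbon bond between the two centres is present on both sides, and the molecule is neutral on both sides.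

The forecaster pictured the two groups passing each other over that central bond. It reasoned that both moves would run at once, through a four-membered bridged arrangement with C5 and O3 each partly bonded to both carbons. The forecaster argued that a neutral molecule with no charge or radical center would have no low-energy path for this. It thought two single bonds would have to stretch far at the same moment, and it judged that neither an alkyl carbon nor an oxygen would bridge cheaply. A very high barrier was expected, above any ordinary substitution or elimination. The substituents should matter somewhat. It expected the amino group on C6 and the two methyl groups on C8 to ease the developing charge, and it expected the barrier to be trimmed only slightly. It reasoned that amino and hydroxyl on one carbon would stabilize each other in the product, and it concluded that the reaction should be roughly thermoneutral. With the two ends comparable in energy, the transition state should be central. The forecaster also reasoned that carbon would bridge poorly, and it expected the bond to the ethyl carbon to be stretched beyond the breaking carbon-oxygen bond.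

Now the optimised structures, beginning with the bond to the ethyl carbon. The calculation has a C6-C5 distance of 1.56 Å at the reactant end of the path and a C6-C5 distance of 2.27 Å at the transition state. The forecast of 2.15 Å for C6-C5 is 0.12 Å shorter than the calculated value and counts as a hit. On the oxygen side the path has a C8-O3 distance of 1.42 Å at the reactant end of the path and a C8-O3 distance of 2.16 Å at the transition state. The forecast of 1.95 Å for C8-O3 is 0.21 Å shorter than the calculated value.

The two new bonds come next, with a C8-C5 distance of 2.19 Å and a C6-O3 distance of 2.39 Å. Their end points are a C8-C5 distance of 1.55 Å at the product end of the path and a C6-O3 distance of 1.44 Å. The structure at the top carries a single imaginary frequency of 724i cm-1. As for the motion itself, C8-O3 makes up 36% of the stretching of the four forming and breaking bonds in the imaginary mode, and C8-C5 makes up 35% of the stretching of the four forming and breaking bonds in the imaginary mode. C6-C5 makes up 18% of the stretching of the four forming and breaking bonds in the imaginary mode, and C6-O3 makes up 11% of the stretching of the four forming and breaking bonds in the imaginary mode.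

How far has each bond come? By bond order is meant the Wiberg bond order in the IAO basis, by charge the IAO charge, at B3LYP-D3(BJ)/def2-SVP. Across the two breaking bonds, the bond order of C6-C5 at the transition state, 0.26, and that of C8-O3, 0.23, are about the same. On the forming side, the bond order of C6-O3 at the transition state, 0.07, is smaller than that of C8-C5, 0.36. Expressed as progress, C6-C5 has made 73% of its change in bond order at the transition state, and C8-O3 has made 77% of its change in bond order. For the forming pair, C8-C5 has made 36% of its change in bond order, and C6-O3 has made 5% of its change in bond order. The path has a single stage. Along the path C6-C5 changes before C6-O3, and along the path C8-O3 changes before C6-O3. On average the four forming and breaking bonds stand at 48% of their change in bond order at the transition state. The blind forecast that the transition state would be central holds: the transition state is central.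

The energy comes at the end. Barriers are counted from the minimum at the reactant end of the path; unless something else is named they are given in electronic energy, in the gas phase, at ωB97M-V/def2-TZVP//B3LYP-D3(BJ)/def2-SVP. For the whole step the calculation gives a -1.4 kcal/mol reaction energy in electronic energy between the minima at the two ends of the path at ωB97M-V/def2-TZVP//B3LYP-D3(BJ)/def2-SVP in the gas phase. Then the climb: keeping the structures of the saddle point and of the minima on both sides as B3LYP-D3(BJ)/def2-SVP gave them, the barrier in electronic energy above the minimum at the reactant end of the path in the gas phase is 91.1 kcal/mol at B3LYP-D3(BJ)/def2-SVP, 96.1 kcal/mol at M06-2X/def2-TZVP and 94.8 kcal/mol at ωB97M-V/def2-TZVP. The blind forecast of 66.0 kcal/mol for the barrier in electronic energy above the minimum at the reactant end of the path at ωB97M-V/def2-TZVP//B3LYP-D3(BJ)/def2-SVP in the gas phase lies 28.8 kcal/mol under the calculated value.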